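`COc1ccccc1[C:5]#[N+:2][N-:7][C:8](C)=[CH2:9]`

C5-C9 is the one bond I have to make, and I read it off `COc1ccccc1[C:5]#[N+:2][N-:7][C:8](C)=[CH2:9]>>COc1ccccc1[C:5]1=[N:2][N:7]=[C:8](C)[CH2:9]1`. Nothing breaks outright. C5-N2 drops to a double bond. C8-C9 drops to a single bond. N7-C8 rises to a double bond. I check the chain in the reactant `[CH2:9]=[C:8](C)[N-:7][N+:2]#[C:5]c1ccccc1OC`: C5, N2, N7, C8 and C9 are linked end to end, with a plus charge on N2 and a minus charge on N7. C9 is the methylene end. The two ends of the chain have to meet. The product `COc1ccccc1C1=NN=C(C)C1` holds a five-membered ring and carries no formal charges.

Now the one change. This reactant has a 2-methoxyphenyl group on C5. The methoxy group stands on the ring carbon next to the one bound to C5. The other member, `[CH2:9]=[C:8](C)[N-:7][N+:2]#[C:5]c1ccc(C(C)=O)cc1`, has a 4-acetylphenyl group on C5. Its acetyl group stands opposite that same ring carbon. The methyl group on C8 stays in both. C5 gains a bond. The group that varies sits directly on that reacting atom.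

I write down what is open. What does the swap do to the barrier? Where on the path does each saddle point sit? What charge do C5 and C9 carry there? Where does each member end?

I fix my convention before any energy: barriers are counted from the reactant at its lowest located minimum; unless something else is named they are given in electronic energy, in the gas phase, at ωB97M-V/def2-TZVP//B3LYP-D3(BJ)/def2-SVP. Now I go from one member to the other: from the 4-acetylphenyl member to the 2-methoxyphenyl member the barrier in electronic energy above the reactant at its lowest located minimum at ωB97M-V/def2-TZVP//B3LYP-D3(BJ)/def2-SVP in the gas phase goes up by 1.7 kcal/mol, from 14.0 kcal/mol to 15.7 kcal/mol.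

I turn to the two transition states, and I fix my terms for them: the bond orders are of Wiberg's kind, in the IAO basis and the charges are IAO charges, at B3LYP-D3(BJ)/def2-SVP. Where does each saddle point sit on its path? The transition state is early in both members. I go to the two ends of the new bond, the atom that carries the group and the methylene end. The two members are about the same in the charge on C5 and the charge on C9, all at the transition state.

I follow the ring closure through to the product. The reaction energy in electronic energy between the separate, relaxed molecules of the two sides at ωB97M-V/def2-TZVP//B3LYP-D3(BJ)/def2-SVP in the gas phase for the 4-acetylphenyl member, -52.0 kcal/mol, is lower than that for the 2-methoxyphenyl member, -50.1 kcal/mol.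

I take one more look at the two barriers. The barrier in electronic energy above the reactant at its lowest located minimum at B3LYP-D3(BJ)/def2-SVP in the gas phase for the 2-methoxyphenyl member, 19.5 kcal/mol, is higher than that for the 4-acetylphenyl member, 17.9 kcal/mol.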